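`C[C:5]1=[CH:3][O:9][N:8]([C:1](N)=O)C1`

Notes to self on the carbamoyl shift. Bonds to track: C1-C5 forms and N8-C1 breaks. Those are the only two that are made or lost outright. In the drawings C5-C3 drops to a single bond and C3-O9 rises to a double bond.

The reactant is `C[C:5]1=[CH:3][O:9][N:8]([C:1](N)=O)C1`. It is a five-membered ring holding O9 and N8 next to each other, with the carboxamide carbon C1 attached to N8 and a methyl group on C5. The product is `C[C@:5]1([C:1](N)=O)C[N-:8][O+:9]=[CH:3]1`. Here C1 has moved from N8 to C5, which now carries methyl, the carboxamide group and two ring neighbours. As drawn, N8 bears a formal negative charge and O9 a formal positive charge, while the reactant has no formal charges at all. At the saddle point the reacting atoms form a ring of four atoms.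

The saddle point and the minima on both sides of it were optimised at B3LYP-D3(BJ)/def2-SVP; the other levels are single points on those geometries. Open questions: how high is the climb, and how much does the number move from one level to another?

Convention before any number: energies are given in electronic energy at B3LYP-D3(BJ)/def2-SVP in the gas phase, unless something else is named, and a barrier is counted from the minimum at the reactant end of the path.

Barriers, all levels side by side: on the geometries optimised at B3LYP-D3(BJ)/def2-SVP, the saddle point's and those of the minima on both sides, the barrier in electronic energy above the minimum at the reactant end of the path in the gas phase comes to 63.6 kcal/mol at B3LYP-D3(BJ)/def2-SVP, 65.6 kcal/mol at B3LYP/def2-SVP, 68.2 kcal/mol at M06-2X/def2-TZVP and 66.2 kcal/mol at ωB97M-V/def2-TZVP.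

Reaction energies next, in the same order of levels. The geometry's own level yields a 43.1 kcal/mol reaction energy in electronic energy between the minima at the two ends of the path at B3LYP-D3(BJ)/def2-SVP in the gas phase. Leaving the dispersion term out, I get a 44.8 kcal/mol reaction energy in electronic energy between the minima at the two ends of the path at B3LYP/def2-SVP//B3LYP-D3(BJ)/def2-SVP in the gas phase. Then comes a 48.0 kcal/mol reaction energy in electronic energy between the minima at the two ends of the path at M06-2X/def2-TZVP//B3LYP-D3(BJ)/def2-SVP in the gas phase. The fourth entry is a 46.6 kcal/mol reaction energy in electronic energy between the minima at the two ends of the path at ωB97M-V/def2-TZVP//B3LYP-D3(BJ)/def2-SVP in the gas phase.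

Now the shifts of the barrier against the geometry's own level. For the dispersion term, at B3LYP-D3(BJ)/def2-SVP, in electronic energy, the D3(BJ) dispersion term lowers the barrier, counted from the minimum at the reactant end of the path, by 2.0 kcal/mol. For the next level, in electronic energy in the gas phase, the change from B3LYP-D3(BJ)/def2-SVP to M06-2X/def2-TZVP//B3LYP-D3(BJ)/def2-SVP raises the barrier, counted from the minimum at the reactant end of the path, by 4.7 kcal/mol. And for the remaining one, in electronic energy in the gas phase, the change from B3LYP-D3(BJ)/def2-SVP to ωB97M-V/def2-TZVP//B3LYP-D3(BJ)/def2-SVP raises the barrier, counted from the minimum at the reactant end of the path, by 2.7 kcal/mol.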